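Take `C[C:1](=[CH2:8])[CH:6]1N[CH:7]1[CH3:9]>>C[C:1]([CH3:8])=[CH:6]N[CH:7]=[CH2:9]`: C8-H9 has to be made, and C9-H9 and C6-C7 have to be broken. A carbon-hydrogen bond forms, a carbon-carbon bond breaks, a carbon-hydrogen bond breaks, two carbon-carbon single bonds become double bonds and a carbon-carbon double bond becomes a single bond: this step and the other members of its class, steps that start from one molecule, taken from two public data sets and computed anew, share this pattern of bonds. The class takes in which changing bonds share an atom and leaves out all else in a structure; in size the members go up to 10 non-hydrogen atoms.

The starting molecule `[CH2:8]=[C:1](C)[CH:6]1N[CH:7]1[CH3:9]` is a three-membered ring of C6, C7 and a nitrogen that carries one hydrogen. C6 bears one hydrogen and an isopropenyl group, attached through C1; C1 carries a methyl group and the methylene end C8. C7 bears one hydrogen and the methyl carbon C9, and H9 is one of the three hydrogens on C9. H9 leaves C9 for C8, while C6-C7 breaks and the three-membered ring opens. C7-C9 rises to a double bond, C1-C6 rises to a double bond, and C8-C1 drops to a single bond. At the saddle point the reacting atoms H9, C8, C1, C6, C7 and C9 form a ring of six atoms. The product `[CH2:9]=[CH:7]N[CH:6]=[C:1](C)[CH3:8]` is an open chain with the nitrogen between C6 and C7: C7 and C9 make up a vinyl group, with C9 now a methylene end, and C6 is double-bonded to C1, which now bears two methyl groups, C8 being the new one.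

Both barriers count from the minimum at the reactant end of the path, at B3LYP-D3(BJ)/def2-SVP in the gas phase, with geometries and harmonic frequencies of that level; in this class one molecule passes through the saddle point. The zero-point energy is the vibrational energy left at absolute zero; the saddle point's share less the starting point's is added to the electronic barrier. This step has an electronic barrier of 36.3 kcal/mol; with zero-point energy it stands at 32.7 kcal/mol: a correction of -3.6 kcal/mol. Four in five of 41 counted steps of the class show a correction from -5.2 kcal/mol to -3.6 kcal/mol, median -4.3 kcal/mol; this step's correction lies at the upper end of that range. An estimate for a further step of the class: its electronic barrier with 4.3 kcal/mol taken off, give or take 0.9 kcal/mol; at least four counted steps in five bear that out. On this step the rule predicts 32.0 kcal/mol, the calculation finds 32.7 kcal/mol, 0.7 kcal/mol away, inside the margin.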